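`c1ccc2c(c1)C[C@@H](CN1CCCCC1)[C:1]2=[O:4].[RuH2:5]<-1<-2(<-[P](CC[NH:3]2CC[P]1(C(C)C)C(C)C)(C(C)C)C(C)C)<-[C-]#[O+]`

The organic partner is a ketone: O4 sits on C1, C1 belongs to a five-membered ring fused to a benzene ring, and the neighbouring ring carbon carries a piperidine ring on a methylene link. It is bound to no metal in the drawing; beside it stands a ruthenium hydride complex with H5 on Ru5 and H3 on N3. A student asks: how tall is the barrier when that hydride goes over to the ketone? Here is the step, ketone plus ruthenium hydride complex: `c1ccc2c(c1)C[C@@H](CN1CCCCC1)[C:1]2=[O:4].[RuH2:5]<-1<-2(<-[P](CC[NH:3]2CC[P]1(C(C)C)C(C)C)(C(C)C)C(C)C)<-[C-]#[O+]>>c1ccc2c(c1)C[C@@H](CN1CCCCC1)[C@H:1]2[O-:4].[RuH+:5]<-1<-2(<-[C-]#[O+])<-[NH:3](CC[P]1(C(C)C)C(C)C)CC[P]2(C(C)C)C(C)C`. The change drawn is a hydride transfer from ruthenium to a carbonyl carbon, which gives an ion pair. In the starting complex Ru5 bears carbon monoxide and an amine pincer with two diisopropylphosphino arms, and as drawn, C1-H5 forms, and Ru5-H5 breaks. The neural network potential OrbMol v2 supplied both geometries and energies. The two molecules make up a single complex at the start.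

The forecaster saw the drawing, the kind of step, the method and a note on the starting form, but no number. The forecaster reasoned that H5 sat opposite another strong donor on the metal, which weakened the bond from Ru5 to H5 and made H5 very hydridic, while the electron-rich phosphine arms largely made up for what carbon monoxide withdrew. It judged H3 a well-placed hydrogen-bond donor that already held O4 at the start and tightened its hold as charge built on that oxygen, in the classic outer-sphere arrangement with the ketone kept off the metal. It noted that conjugation with the aryl ring lowered the electrophilicity of the ketone a little, and that the piperidinylmethyl group next to C1 added some steric cost without direct help from the pendant amine. It reasoned that splitting charge in the gas phase was costly, that only the tight contact between alkoxide and cation, reinforced by the hydrogen bond from H3, kept the product within reach, and that the open site left on the cationic metal added to the cost. It therefore expected a mildly uphill step with a modest barrier. Because the step ran uphill, it also expected a somewhat late saddle point, with H5 well on its way toward C1 and the metal keeping contact with that hydrogen until late.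

Now take the calculation one distance at a time, starting with the hydrogen in flight. C1-H5 is 1.57 Å at the saddle point, and the guess for C1-H5 at the saddle point, 1.55 Å, was 0.02 Å too short. On the metal side, Ru5-H5 is 1.79 Å in the transition structure, and the guess of 1.85 Å for Ru5-H5 at the saddle point ended up 0.06 Å too long. Turn next to the other hydrogen: N3-H3 stands at 1.03 Å at the transition state, and O4···H3 is 1.80 Å at the transition state. The remaining distances fill in the picture: At the saddle point O4-C1 is 1.25 Å, and at the transition state Ru5-N3 is 2.18 Å. The angles finish it: The angle Ru5-H5-C1 measures 149° at the saddle point, and the angle N3-H3-O4 measures 156° at the saddle point. Bond lengths at the start and the end are left out, as too few were checked.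

OrbMol v2 aims to copy ωB97M-V/def2-TZVPD, and a small network trained at this level on similar steps corrected its electronic energies. At the end H5 still bridges to Ru5, though no bond is drawn, and at the end H3 is still on N3 and holds O4, and the two ions lie together as a pair. Gas-phase electronic energy is meant, measured from the starting minimum. Now the student has an answer: the hydride crosses over a barrier of 11.0 kcal/mol. Only one starting arrangement and conformer of the partners was followed. The guess for the barrier, 10.0 kcal/mol, turned out 1.0 kcal/mol too low. Look next at the whole step from start to end. The step ends 8.7 kcal/mol above its start, and on the end minus the start the forecaster offered 5.0 kcal/mol, which is 3.7 kcal/mol too low. Read these energies with care: in one direction, forward or back, the barrier is near the method's error. Electronic energies include no zero-point energy, while a hydrogen moves in this step. This is one step of the cycle, from a complex treated as already formed.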